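`C1CCC(CC[S@@H+:3][SiH2-:8])C1>>C1CCC(CC[S:3][SiH3:8])C1`

`Fc1ccc(CC[S@@H+:3][SiH2-:8])cc1>>Fc1ccc(CC[S:3][SiH3:8])cc1`

Read from left to right, both reactions drawn here are of one class: each is a shift of a hydrogen from sulfur to silicon in the Lewis adduct of a silylene with a single thiol molecule, the second half of the insertion into the S-H bond, computed in the gas phase.

The single change between the two structures is the ring at the end of the carbon chain: the cyclopentyl member carries a saturated five-membered carbon ring there, and the 4-fluorophenyl member a benzene ring with fluorine on the carbon para to the chain. In each member the ring is joined to a chain of two methylene carbons, and the second of these is bonded to S3. The changed group lies on no reacting atom and on no neighbour of one: the two methylene carbons stand between the ring and S3, and Si8 lies one bond beyond S3. Each reactant is a neutral molecule with separated formal charges. S3 bears the positive charge and three bonds, to the chain, to H3 and to Si8, while Si8 bears the negative charge and two hydrogens of its own. In both reactions the S3-H3 bond breaks and the Si8-H3 bond forms, in the same step. The Si8-S3 bond is drawn on both sides. Each product carries no formal charges: S3 is bonded to the chain and to Si8, and Si8 holds three hydrogens, the former H3 among them.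

Each structure is the one optimised at B3LYP-D3(BJ)/def2-SVP, whatever the level of its energy; the two barriers have the same kind of zero: the reactant at its lowest located minimum; two barriers that lie 1.0 kcal/mol or less apart count as too close to call; the numbers compared are electronic energies in the gas phase.

At B3LYP-D3(BJ)/def2-SVP one finds a barrier of 15.4 kcal/mol for the cyclopentyl member and of 17.5 kcal/mol for the 4-fluorophenyl member; the gap is 2.1 kcal/mol, and the lower barrier is the cyclopentyl member's.

At ωB97M-V/def2-TZVP the barrier is 19.2 kcal/mol for the cyclopentyl member and 21.6 kcal/mol for the 4-fluorophenyl member; between the two lies a gap of 2.4 kcal/mol, the cyclopentyl member being the lower.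

The change from B3LYP-D3(BJ)/def2-SVP to ωB97M-V/def2-TZVP moves the cyclopentyl member's barrier by +3.8 kcal/mol and the 4-fluorophenyl member's by +4.1 kcal/mol; with its sign, as the 4-fluorophenyl member's barrier less the cyclopentyl member's, the gap reads +2.1 kcal/mol and then +2.4 kcal/mol: a move of 0.3 kcal/mol.

Across 123 counted pairs of 117 reactions in this class, the sizes of the moves have these medians: 3.8 kcal/mol for a barrier, 0.5 kcal/mol for a gap; for eight of ten gaps the move is 0.9 kcal/mol or less; of the 50 pairs whose gap is called at B3LYP-D3(BJ)/def2-SVP, the order at ωB97M-V/def2-TZVP is the same in 42, the reverse in none and too close to call in 8; the class's count takes in this pair too.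

Where a further pair of the class comes in, take the gap at B3LYP-D3(BJ)/def2-SVP as the estimate of the gap at ωB97M-V/def2-TZVP, usually to within 0.9 kcal/mol; a barrier by itself moves by 3.8 kcal/mol in the median, at least twice as far as a gap (0.5 kcal/mol); how true either level is lies outside these numbers.

With 0.3 kcal/mol, the move of this pair's gap lies within the allowance of 0.9 kcal/mol; and the order stands: the lower barrier is the cyclopentyl member's at B3LYP-D3(BJ)/def2-SVP and at ωB97M-V/def2-TZVP.

How often such an estimate holds was counted on some computed cases of the class; for further cases it may hold less often.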